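In the step `CC[S:6]([CH2:7][CH3:3])=[N:4]C(=O)CC#N>>[CH2:3]=[CH2:7].CC[S:6][NH:4]C(=O)CC#N`, the groups on the reacting atoms can be read directly from the structures. Sulfur S6 carries two ethyl groups and a double bond to nitrogen N4. One of these ethyl groups contains the labelled carbons: C7 is its methylene carbon, bonded to S6, and C3 is its methyl carbon, which bears H3. The other ethyl group carries no labels. N4 bears an acyl group, whose carbonyl carbon is joined to a methylene carbon that carries a cyano group.

The step drawn here, read from left to right, is a syn elimination of a sulfilimine over five centres, the nitrogen taking the beta hydrogen, giving an alkene and a sulfenamide.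

The left side is one molecule, `CC[S:6]([CH2:7][CH3:3])=[N:4]C(=O)CC#N`, and the right side has two. One is ethene, `[CH2:3]=[CH2:7]`, built from C3 and C7 and their hydrogens. The other is `CC[S:6][NH:4]C(=O)CC#N`, in which S6 bears an ethyl group and a single bond to N4, while N4 bears the former H3 and the acyl group. H3 passes from C3 to N4: H3-N4 is the new bond and H3-C3 is lost. C7-S6 breaks, which parts the ethene carbons from sulfur. C3-C7 rises to a double bond. The sulfur-nitrogen bond is drawn double on the left and single on the right. C3, a methyl carbon on the left, is a methylene end on the right.

The geometries come from B3LYP-D3(BJ)/def2-SVP and stay the same at both levels; all energies are electronic energies in the gas phase; a reaction energy is the difference between the separate, relaxed molecules of the two sides. This step's reaction energy reads -4.9 kcal/mol at B3LYP/def2-SVP and 0.0 kcal/mol at B3LYP-D3(BJ)/def2-SVP: the reaction energy shifts by +4.9 kcal/mol. For this class (95 counted steps), the same change of level shifts the reaction energy by +6.2 kcal/mol in the median, by +5.5 kcal/mol to +9.0 kcal/mol in eight of ten; this step is among those counted and lies under that span. For a further step in this class, add 6.2 kcal/mol to its reaction energy at B3LYP/def2-SVP to estimate the one at B3LYP-D3(BJ)/def2-SVP, usually to within 2.8 kcal/mol, that span's farthest reach from its median; what the margin covers is the shift's spread among the counted steps, not the error of either level. Worked on this step, -4.9 kcal/mol plus 6.2 kcal/mol makes 1.3 kcal/mol, against 0.0 kcal/mol at B3LYP-D3(BJ)/def2-SVP, a gap of 1.3 kcal/mol, inside the margin; the rule aside, 4.9 kcal/mol separates the value at B3LYP/def2-SVP from the value at B3LYP-D3(BJ)/def2-SVP; since the margin is the span's longer side, a step beyond the end nearer the median can still lie inside it.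

How often such an estimate holds was counted on some computed cases of the class; for further cases it may hold less often.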